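`O=[S@@:9]1[CH2:3][CH:6]=[CH:2][CH2:4][O:1]1>>O=[S:9]=[O:1].[CH2:3]=[CH:6][CH:2]=[CH2:4]`

`O=[S@:9]1[CH2:3][C:6](c2ccoc2)=[CH:2][CH2:4][O:1]1>>O=[S:9]=[O:1].c1cc([C:6](=[CH2:3])[CH:2]=[CH2:4])co1`

As drawn, from left to right, either reaction is a retro-hetero-Diels-Alder loss of sulfur dioxide from a sultine to a diene.

What stays the same in the hydrogen member and the 3-furyl member is the ring: six atoms, running S9, C3, C6, C2, C4, O1 and back to S9, with a double bond between C6 and C2 and another oxygen on S9 outside the ring. C3 and C4 are methylene carbons. In both members two bonds break, C3-S9 and C4-O1, and no new link between two atoms forms. The C3-C6 bond rises to a double bond, and so does C2-C4. O1-S9 also rises to a double bond, and C6-C2 drops to a single bond. The one change in the drawing stands on C6: the hydrogen member has a hydrogen there, and the 3-furyl member has a furan ring attached through its carbon three. C6 belongs to neither breaking bond; it stands next to C3, which loses its bond to S9, and it is an end of both C3-C6 and C6-C2. The products are sulfur dioxide, built from S9, O1 and the oxygen outside the ring, and a diene over C3, C6, C2 and C4: butadiene from the hydrogen member, and butadiene with the 3-furyl group on C6 from the 3-furyl member.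

Two barriers that lie 1.0 kcal/mol or less apart count as too close to call; a barrier means, for both members, the height above the reactant at its lowest located minimum; electronic energy and the level B3LYP-D3(BJ)/def2-SVP apply to every barrier here; the geometries come from the gas phase for both media. In the gas phase the calculation gives 21.5 kcal/mol for the hydrogen member and 20.3 kcal/mol for the 3-furyl member, a gap of 1.2 kcal/mol with the 3-furyl member as the lower. In a conductor-like polarizable continuum model of acetonitrile, the hydrogen member has a barrier of 21.3 kcal/mol and the 3-furyl member one of 20.0 kcal/mol; between the two lies a gap of 1.3 kcal/mol, the 3-furyl member being the lower. The hydrogen member's barrier moves by -0.2 kcal/mol from the gas phase to the conductor-like model of acetonitrile, the 3-furyl member's by -0.3 kcal/mol; the 3-furyl member's barrier less the hydrogen member's makes a gap of -1.2 kcal/mol before the change and of -1.3 kcal/mol after, a move of 0.1 kcal/mol. Across 240 counted pairs of 221 reactions in this class, by size, the median move is 0.5 kcal/mol for a barrier and 0.3 kcal/mol for a gap, and eight gaps of ten move by 0.7 kcal/mol or less; among the 117 pairs with a called gap in the gas phase the order is the same in the conductor-like model of acetonitrile for 109, the other way round for none and too close to call for 8; this pair is one of those counted. With a further pair of the class in view, the gap in the conductor-like model of acetonitrile is usually found within 0.7 kcal/mol of the gap in the gas phase; a barrier by itself moves by 0.5 kcal/mol in the median, more than a gap (0.3 kcal/mol) but less than twice as far; the 0.7 kcal/mol comes from the spread of the gaps' moves and says nothing of the error of the continuum model. For this pair the gap's move is 0.1 kcal/mol: within the 0.7 kcal/mol that covers eight cases of ten; the pair's order holds: the 3-furyl member has the lower barrier in the gas phase and in the conductor-like model of acetonitrile.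

How often such an estimate holds was counted on some computed cases of the class; for further cases it may hold less often.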